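We begin at the reactant end of the path and write the whole step on the board: `CC(C)[C:6]1=[CH:5][CH2:1][S:7](=O)(=O)[C:3]1(C)C>>CC(C)[C:6]([CH:5]=[CH2:1])=[C:3](C)C.O=[S:7]=O`. On the left stands a five-membered ring with one sulfur atom in it, and that sulfur carries two oxygens. Going round from the sulfur, S7 is bonded to C1, a methylene carbon; C1 is bonded to C5, which bears one hydrogen; C5 is joined by the ring's double bond to C6, which bears the isopropyl group; C6 is bonded to C3, which bears two methyl groups; and C3 is also bonded to S7. On the right stand an open chain of four carbons, C1, C5, C6 and C3, and a separate molecule of sulfur dioxide built on S7. As drawn, from left to right, this step is a cheletropic loss of sulfur dioxide from a 3-sulfolene to a diene.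

Reading the two sides against each other, C1-S7 and C3-S7 break. C1-C5 rises to a double bond, C6-C3 rises to a double bond, and C5-C6 drops to a single bond. S7 keeps both of its oxygens. On the right-hand side C3 still has its two methyl groups and C6 its isopropyl group.

We want numbers for these bonds along the path, and they need two conventions. What follows is electronic energy at B3LYP-D3(BJ)/def2-SVP in the gas phase, with each barrier counted from the minimum at the reactant end of the path, wherever nothing else is named. Bond orders are Wiberg bond orders in the IAO basis. The path runs in one stage.

We keep our eyes on S7 and its two bonds to carbon, C1-S7 and C3-S7, in the part of the path where they change: at 3% of the stretch of the path in which the bonds change, the electronic energy at B3LYP-D3(BJ)/def2-SVP in the gas phase is 7.5 kcal/mol above the minimum at the reactant end of the path, with C1-S7 at 1.89 Å (bond order 0.70), C3-S7 at 1.92 Å (0.66).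

C1 and C3 are the two carbons that S7 has to let go of. Where does the transition state lie? The transition state is reached at 48% of the stretch of the path in which the bonds change. How high does it stand? The calculation gives a barrier of 22.4 kcal/mol in electronic energy above the minimum at the reactant end of the path at B3LYP-D3(BJ)/def2-SVP in the gas phase. Beside that barrier stands a barrier of 37.2 kcal/mol in electronic energy above the minimum at the reactant end of the path at ωB97M-V/def2-TZVP//B3LYP-D3(BJ)/def2-SVP in the gas phase. How much of their change in bond order have the two breaking bonds made at the transition state? The two breaking bonds have made 58% of their change in bond order at the transition state, on average: by that measure (under 40% early, over 60% late) it is central; where it lies on the way, in per cent of the stretch, is another measure.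

We go on and look once more at C1-S7 and C3-S7: at 97% of the stretch of the path in which the bonds change, the electronic energy at B3LYP-D3(BJ)/def2-SVP in the gas phase is 12.7 kcal/mol above the minimum at the reactant end of the path, with C1-S7 at 2.95 Å (bond order 0.04), C3-S7 at 2.69 Å (0.10).

The point at 97% of that stretch is not the path's end: its energy stands 10.5 kcal/mol above the minimum at the product end of the path. The step comes out with a reaction energy of 2.2 kcal/mol in electronic energy between the minima at the two ends of the path at B3LYP-D3(BJ)/def2-SVP in the gas phase. B3LYP-D3(BJ)/def2-SVP puts this step's reaction energy too low: on the same geometries ωB97M-V/def2-TZVP gives +15.4 kcal/mol.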